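Begin at the reactant end of the path, before any bond has started to change. You have two separate molecules there, and the whole change, with labels on the reacting atoms, runs like this: `O=c1o[cH:7][cH:2][c:4](-c2ccccc2)[cH:8]1.[CH:6]#[CH:1]>>O=C1O[C@@H:7]2[CH:2]=[C:4](c3ccccc3)[C@H:8]1[CH:6]=[CH:1]2`.

The step drawn here, read from left to right, is a Diels-Alder reaction of a 2-pyrone with an alkyne.

What do you have on the left? The pyrone `O=c1o[cH:7][cH:2][c:4](-c2ccccc2)[cH:8]1` is a six-membered ring of five carbon atoms and one oxygen atom. Walk round it from the ring oxygen and you meet C7, C2, C4, C8 and then the carbonyl carbon, which closes the ring back onto the oxygen. Read the stretch of four labelled carbons as two double bonds, C2-C7 and C8-C4, joined by the single bond C4-C2. The partner `[CH:6]#[CH:1]` is the alkyne: C6 and C1 are joined by a triple bond, and each carries one hydrogen.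

What stands at the reacting atoms? C7 carries a hydrogen and is bonded directly to the ring oxygen. C8 carries a hydrogen and is bonded to the carbonyl carbon. The phenyl group stands on C4, an inner carbon of the stretch and the neighbour of C8. The other inner carbon, C2, carries a hydrogen. The alkyne has no substituent: C6 and C1 carry the same groups.

Which bonds have to change? Two bonds form, C8-C6 and C7-C1. Now count through the rest of the structure. C2-C7 drops to a single bond, and so does C8-C4. C4-C2 rises to a double bond. C6-C1 drops to a double bond. Does anything break? Look at the ring oxygen: both of its bonds to carbon survive, and the carbonyl group stays in place too.

So what do you have on the right? The product `O=C1O[C@H:7]2[CH:1]=[CH:6][C@@H:8]1[C:4](c1ccccc1)=[CH:2]2` holds a six-membered ring made of carbon atoms alone, with two double bonds in it, and a two-atom ester bridge spans that ring. In the labelled structure, C7 and C8 are the bridgehead carbons, each now with four single bonds, and the phenyl group stands on a carbon of a double bond, C4.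

How far have the two new bonds come at the saddle point, and where does this step stand among its own kind?

At B3LYP-D3(BJ)/def2-SVP in the gas phase: electronic energies, counted from the complex of the two partners; a bond's progress is the share made of its change in Wiberg bond order between the path's two ends.

The barrier comes to 23.5 kcal/mol, the reaction energy to -34.3 kcal/mol.

The saddle point has C8-C6 at 2.23 Å (bond order 0.33) and C7-C1 at 2.22 Å (bond order 0.33).

On the mean the two forming bonds have come 34% of their way at the saddle point; the 375 steps of its class computed alike show a median of 33%, eight of ten between 31% and 34%: this step lies at the upper edge of that span, within a point of its end.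

Of these steps the half with a reaction energy of -32.2 kcal/mol or under has its saddle points at a median of 32%, the other half at 34%: in this class the bonds have come less far at the saddle points of the more downhill steps; this step is of the more downhill half.

Three classes, computed alike and ordered by their median reaction energies, each with that median and, behind it, the median of how far the bonds have come at its saddle points: a [2+2] cycloaddition of a ketene with an alkyne to a cyclobutenone, 54 steps: -40.7 kcal/mol, 36%; this step's class, 375 steps: -32.2 kcal/mol, 33%; a 1,2-shift of silicon from carbon to oxygen in an acylsilane, 56 steps: +31.7 kcal/mol, 53%.

In this step's class the bonds have come within 2 points of the class's median in eight of ten or more of the steps: so much to allow for on a next step of the class; less far the more downhill that next step is.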